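Notes to self on a forecast and how it compared. What the forecaster could see: the drawn structures, the list of bonds that change, the level and the medium. What it could not see: any number of the calculation.

The step is `C=[C:9]([CH2:2]C)[C@@H:4](C)[CH:5]=O>>C=[C:9]=[CH:4]C.C[CH2:2][CH:5]=O`. The reactant `C=[C:9]([CH2:2]C)[C@@H:4](C)[CH:5]=O` gives two products, `C=[C:9]=[CH:4]C` and `C[CH2:2][CH:5]=O`. Reading the drawing: C2-C5 forms, C4-C5 breaks and C2-C9 breaks. The four reacting atoms C2, C9, C4 and C5 make a four-membered ring at the transition state. C2 is a methylene carbon and C5 is the aldehyde carbon. C4 carries a methyl group.

Now the reasoning behind the guesses. The forecaster pictured a four-centre fragmentation in which an alkyl carbon shifts while the bond next to the carbonyl group gives way. It reasoned that a ring of four atoms could not offer the orbital overlap that a roomier ring would offer. The forecaster argued that two sigma bonds would be spent for one sigma bond and one pi bond, and that the new pi bond would sit in a cumulated system that it thought less stable than an ordinary alkene. The forecaster judged that the substituents would help little, and it thought that the migrating carbon had neither a lone pair nor a pi system to ease the shift. From this the barrier was expected to exceed those of hydrogen-transfer fragmentations. On geometry, the forecaster reasoned that breaking and forming would go hand in hand in a tight arrangement, so the two partial bonds at C2 should come out close in length. It expected the forming one to be slightly the shorter of the two. The transition state was guessed to be central.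

The saddle point and the energies are the RGD1 data set's: electronic energies at B3LYP-D3/TZVP in the gas phase, each side as the set optimised it, each molecule on its own. The set assigned the saddle point to this reaction with a trained classifier and reports no path followed from it at a DFT level. Bond orders (Wiberg, IAO basis) and IAO charges are ours, at B3LYP-D3(BJ)/def2-SVP on the set's geometries.

For the geometry of the four-membered ring, the calculation gives C2-C5 at 1.91 Å and C4-C5 at 1.68 Å and C2-C9 at 2.37 Å at the transition state. The bond orders there come out as a C2-C5 bond order of 0.55, a C4-C5 bond order of 0.69 and a C2-C9 bond order of 0.24. The fourth side of the ring shows a C4-C9 bond order of 1.20. On how much each bond has changed: C2-C5 has made 55% of its change in bond order, and C4-C5 has made 30% of its change in bond order. For the other breaking bond, C2-C9 has made 76% of its change in bond order. Over the set, on average the three forming and breaking bonds stand at 54% of their change in bond order.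

Next the energies. The calculation gives a 99.6 kcal/mol barrier above the reactant. The two sides differ by a reaction energy that comes to 29.3 kcal/mol. The way back has a reverse barrier of 70.3 kcal/mol above the separate products.

Verdicts, item by item. On the forming bond: the blind forecast of 2.15 Å for C2-C5 at the transition state is 0.24 Å longer than the calculated value. On the breaking bond at C2: the forecast of 2.20 Å for C2-C9 is 0.17 Å shorter than the calculated value. On the character of the saddle point: the blind forecast that the transition state would be central holds: this is a central transition state. On the energy: the blind forecast of 64.0 kcal/mol for the barrier lies 35.6 kcal/mol under the calculated value.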